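`FC(F)(F)[C:1]#[N+:8][O-:7].CO[C@@H](C)[CH:4]=[O:2]`

Two groups flank the reacting atoms in this step. A trifluoromethyl group sits on C1 of the nitrile oxide `FC(F)(F)[C:1]#[N+:8][O-:7]`, in which O7 carries the formal negative charge and N8 the formal positive one. In the aldehyde `CO[C@@H](C)[CH:4]=[O:2]`, the carbonyl carbon C4 bears one hydrogen and stands next to a stereocentre that carries a methoxy group and a methyl group. The full reaction reads `FC(F)(F)[C:1]#[N+:8][O-:7].CO[C@@H](C)[CH:4]=[O:2]>>CO[C@@H](C)[C@H:4]1[O:7][N:8]=[C:1](C(F)(F)F)[O:2]1`.

As drawn, from left to right, this step is a 1,3-dipolar cycloaddition of a nitrile oxide to a carbonyl group.

The left side holds two separate molecules, and the right side holds one, `CO[C@@H](C)[C@H:4]1[O:7][N:8]=[C:1](C(F)(F)F)[O:2]1`, a neutral five-membered ring. Every atom of the nitrile oxide and the aldehyde is found in that product, and nothing is split off. Two bonds are new on the product side: C1-O2 forms between the nitrile carbon and the carbonyl oxygen, and O7-C4 forms between the oxide oxygen and the carbonyl carbon. The carbonyl bond O2-C4 drops to a single bond. C1-N8, drawn as a triple bond in the nitrile oxide, is drawn as a double bond in the ring. The formal charges on N8 and O7 are gone. C4 now bears both O2 and O7 and is drawn as a new stereocentre, directly attached to the methoxy-bearing one from the aldehyde.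

The class is one in which two molecules become one; the geometries, the harmonic frequencies and the energies all come from one level, B3LYP-D3(BJ)/def2-SVP in the gas phase; for both reaction energies the reactant side's energy is taken off the product side's: a difference between the separate, relaxed molecules of the two sides. For this step the calculation gives a reaction energy of -36.5 kcal/mol in electronic energy and of -32.6 kcal/mol with zero-point energy: its correction is +3.9 kcal/mol. The correction is a change in zero-point energy, the energy that every vibration keeps even at absolute zero: where two molecules join, part of their translation and rotation turns into new vibrations, which add to the product side's zero-point energy. For the 22,029 computed steps of whatever class in which two molecules become one, the largest with 28 non-hydrogen atoms, +4.5 kcal/mol is the median correction, and from +3.4 kcal/mol to +5.6 kcal/mol lie four in five; for a similar step of a class not counted here: add 4.5 kcal/mol to its electronic reaction energy; margin 1.1 kcal/mol. That margin comes from the classes counted, most of them cycloadditions, and holds less often outside them. Set apart as this class, 73 counted steps show a median correction of +3.8 kcal/mol, with +3.1 kcal/mol to +4.8 kcal/mol for four in five; this step lies inside that range. The reaction energy with zero-point energy of a further step of this class is estimated by its electronic reaction energy plus 3.8 kcal/mol, the margin being 1.0 kcal/mol (how far that range reaches from its median); both margins are on the correction between the two kinds of energy, neither on the level's own error. The coarser rule, worked on this step, gives -32.0 kcal/mol where the calculation has -32.6 kcal/mol: 0.6 kcal/mol apart, inside the coarser rule's margin of 1.1 kcal/mol. By the class's median, -36.5 kcal/mol plus 3.8 kcal/mol, the estimate for this step is -32.7 kcal/mol: a gap of 0.1 kcal/mol to the computed -32.6 kcal/mol, inside the class's margin of 1.0 kcal/mol; of the two the class's rule lands nearer.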